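`N[C:9]([N:7]=[CH2:1])=[C:6](N)N`

In a ring of four atoms at the saddle point, C1, N7, C9 and C6, the bonds of this step change: `N[C:9]([N:7]=[CH2:1])=[C:6](N)N>>N[C:9]1=[N:7][CH2:1][C:6]1(N)N`. In this step a carbon-carbon bond forms, a carbon-nitrogen single bond becomes a double bond, a carbon-carbon double bond becomes a single bond and a carbon-nitrogen double bond becomes a single bond; the steps of its class, steps that start from one molecule, taken from a public data set and computed anew, all share this pattern of bonds between the same elements. The sorting looks at the changing bonds and at which of them share an atom, at nothing beyond in the molecule; the members hold up to 10 non-hydrogen atoms. The reactant is an open chain of four non-hydrogen atoms that carries three amino groups. At one end stands the methylene carbon C1, which bears two hydrogens and is joined by a double bond to N7. N7 bears no hydrogen and is joined by a single bond to C9. C9 bears one amino group and is joined by a double bond to C6, the other end of the chain, which bears two amino groups. The two ends of the chain are the atoms that become bonded: C6-C1 forms as a new carbon-carbon single bond. In the same step C9-N7 rises to a double bond, C9-C6 drops to a single bond and C1-N7 drops to a single bond. The product is a four-membered ring closed by the new bond, in which C6 now has four single bonds and C9, with its amino group, holds the ring double bond to N7. The two barriers are taken from the minimum at the reactant end of the path; one level serves throughout, B3LYP-D3(BJ)/def2-SVP in the gas phase, for geometries and harmonic frequencies too; in this class one molecule passes through the saddle point. At absolute zero the vibrations still hold energy, the zero-point energy; its change up to the saddle point corrects the electronic barrier. With zero-point energy the barrier of this step reads 34.0 kcal/mol, in electronic energy 34.6 kcal/mol: they differ by the correction, -0.6 kcal/mol. Over 190 counted steps of the class: a median correction of -0.9 kcal/mol, -1.7 kcal/mol to -0.4 kcal/mol for four in five; this step's correction lies inside that range. For a further step of the class: its electronic barrier less 0.9 kcal/mol, margin 0.8 kcal/mol: enough in at least four of five counted steps. Here: 33.7 kcal/mol with the median correction, 34.0 kcal/mol by the calculation: 0.3 kcal/mol apart, inside the margin.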